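Groups at the reacting atoms, as drawn: `C[c:6]1[n:8][n:7][cH:4][n:3][n:1]1.C[Si](C)(C)C[C:5]#[CH:10]>>C[Si](C)(C)C[C:5]1=[CH:10][C@@:6]2(C)[N:8]=[N:7][C@@H:4]1[N:3]=[N:1]2`. The step drawn here, read from left to right, is a Diels-Alder reaction of an azine with an alkyne. The azine is a six-membered ring of four nitrogens and two carbons; its two carbons sit opposite each other, C6 with a methyl group and C4 with a hydrogen. The alkyne is terminal: C10 bears a hydrogen, and C5 bears a methylene linked to a trimethylsilyl group. Two bonds form: C6-C10 joins the methyl-bearing ring carbon to the hydrogen-bearing alkyne end, and C4-C5 joins the other two carbons. C10-C5 drops to a double bond. In the ring, C6-N1, C6-N8, N3-C4 and N7-C4 each drop to a single bond, while N1-N3 and N8-N7 each rise to a double bond. New in the product is a bicyclic cage: C6 and C4 are its bridgeheads, linked by three two-atom bridges, N1-N3, N8-N7 and C10-C5; C6 now bears the methyl group, N1, N8 and C10, and C4 bears the hydrogen, N3, N7 and C5. Barriers from the separated molecules, in electronic energy, in the gas phase, on geometries optimised at B3LYP-D3(BJ)/def2-SVP. This step's barrier reads 11.4 kcal/mol at B3LYP-D3(BJ)/def2-SVP and 15.1 kcal/mol at B3LYP-D3(BJ)/def2-TZVP, a move by +3.7 kcal/mol. In its class the 182 steps computed alike have a median move of +3.0 kcal/mol; eight of ten moves range from +2.5 kcal/mol to +4.0 kcal/mol: this step lies inside that span. Take what B3LYP-D3(BJ)/def2-SVP gives for the barrier of a next step computed alike, add the class's median, and the result estimates the B3LYP-D3(BJ)/def2-TZVP barrier within an allowance of 1.0 kcal/mol: it held in eight of ten or more of these steps. With no median added, this step's two barriers, 11.4 kcal/mol and 15.1 kcal/mol, are 3.7 kcal/mol apart; with the median added the sum reads 14.4 kcal/mol and misses by 0.7 kcal/mol: within the allowance. This step is itself among the 182 steps counted.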